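`COC(=O)[N-:8][N+:1](C)=[CH2:7].C[C:3]#[CH:5]>>COC(=O)[N:8]1[N:1](C)[CH2:7][CH:5]=[C:3]1C`

`COC(=O)[N-:8][N+:1](C)=[CH2:7].CO[C:3]#[CH:5]>>COC(=O)[N:8]1[N:1](C)[CH2:7][CH:5]=[C:3]1OC`

Taken from left to right as drawn, each of the two reactions is a 1,3-dipolar cycloaddition of an azomethine imine to an alkyne.

Both the methyl member and the methoxy member have the same azomethine imine on the left-hand side. In it C7, a methylene end, is double-bonded to N1, which bears a methyl group and a formal positive charge; N1 is bonded to N8, which bears the ester group and a formal negative charge. Its partner on the left-hand side is an alkyne with a triple bond between C3 and C5, and C5 carries a hydrogen. Each right-hand side is one molecule with a five-membered ring. The ring runs from N8 through N1, C7, C5 and C3 back to N8. It has two new bonds, C7-C5 and N8-C3, and both formal charges are gone. C7-N1 drops to a single bond, and C5-C3 is a double bond on the right-hand side. The one group that is changed stands on C3: a methyl group in the methyl member, a methoxy group, attached through its oxygen, in the methoxy member. On each side that group sits directly on an atom whose bonds change. On the right-hand side C3 is bonded to N8 and C5.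

A reaction energy is, for both members, the difference between the separate, relaxed molecules of the two sides, left-hand side subtracted from right-hand side; two reaction energies within 1.0 kcal/mol of each other are too close to call; otherwise the more negative one is named as the lower; reactants and products keep the structures optimised at B3LYP-D3(BJ)/def2-SVP, where their harmonic frequencies are computed as well; the reaction energies compared come from the single level B3LYP-D3(BJ)/def2-SVP, for the gas phase; free energy is meant at 298.15 K, with each molecule as an ideal gas at 1 atm; where two molecules become one, the free motion of two is traded for vibration in one, and the entropy so lost puts the reaction energy in free energy above the electronic one.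

The reaction energies in electronic energy are -67.7 kcal/mol (the methyl member) and -69.9 kcal/mol (the methoxy member); the difference comes to 2.2 kcal/mol, and the lower value belongs to the methoxy member.

The methyl member has a reaction energy of -50.4 kcal/mol in free energy, the methoxy member one of -52.5 kcal/mol: the methoxy member is lower in reaction energy by 2.1 kcal/mol.

The methoxy member's reaction energy less the methyl member's equals the energy of an exchange on paper, in which the methoxy member's reaction runs forwards and the methyl member's backwards.

The methyl member's reaction energy shifts by +17.3 kcal/mol between electronic energy and free energy; the methoxy member's shifts by +17.4 kcal/mol; that takes the difference from -2.2 kcal/mol to -2.1 kcal/mol: a change of 0.1 kcal/mol.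

From 257 reactions of this class 263 pairs were formed and counted: the median sizes are 18.0 kcal/mol for the shift of a reaction energy and 0.5 kcal/mol for the change of a difference; in eight pairs out of ten the change stays at 1.0 kcal/mol or less; 197 pairs can be ranked in electronic energy, and in free energy the ranking is unchanged in 194, reversed in none and lost, as too close, in 3; this pair was itself counted for the class.

On a further pair from this class, no correction is applied: the difference in electronic energy is taken over in free energy, and eight times out of ten that misses by 1.0 kcal/mol or less; of the 197 ranked pairs the ranking survives in 194; one reaction energy alone shifts by 18.0 kcal/mol in the median, at least double the 0.5 kcal/mol of a difference; the accuracy of the harmonic treatment is not what these counts test.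

Held against that rule, this pair's difference changes by 0.1 kcal/mol, within the rule's 1.0 kcal/mol; the methoxy member stays the lower member, in electronic energy and in free energy.

How often such an estimate holds was counted on some computed cases of the class; for further cases it may hold less often.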